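Start with what the drawing itself can vouch for: `O=[C:9]1[CH:4]=[CH:7][C@:8]1(F)C(F)F>>O=[C:9]=[CH:4]/[CH:7]=[C:8](/F)C(F)F`. On the left stands a four-membered ring of C9, C4, C7 and C8. C9 carries the carbonyl oxygen. C4 and C7 each carry one hydrogen and share the ring's double bond. C8 carries a fluorine and a difluoromethyl group, and it is drawn as a stereocentre. On the right the chain runs through the same four carbons, with both groups still on C8 and the oxygen still on C9.

The step drawn here, read from left to right, is an electrocyclic ring opening of a cyclobutenone to a vinylketene.

What has to change for the left side to become the right side? C9-C8 breaks. C9-C4 rises to a double bond. C7-C8 rises to a double bond. C4-C7 drops to a single bond.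

The drawing stops there, and two questions stay open. How high is the barrier for this change? And how much of that answer belongs to the molecule's energy surface as one level describes it, and how much changes when another level is used?

The saddle point and the minima on both sides were optimised at B3LYP-D3(BJ)/def2-SVP. Every other level below is a single point on those geometries.

A number means little until its terms are fixed. Unless something else is named, an energy here is an electronic energy at B3LYP-D3(BJ)/def2-SVP in the gas phase, and a barrier is counted from the reactant at its lowest located minimum. For the climb out of the ring, the calculation finds a barrier in electronic energy above the reactant at its lowest located minimum at B3LYP-D3(BJ)/def2-SVP in the gas phase that comes to 23.1 kcal/mol. The two ends of the step stand apart by a -5.9 kcal/mol reaction energy in electronic energy between the separate, relaxed molecules of the two sides at B3LYP-D3(BJ)/def2-SVP in the gas phase.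

A sceptic asks at once what another level makes of the same structures. One single point brings a barrier in electronic energy above the reactant at its lowest located minimum at PBE0-D3(BJ)/def2-TZVP//B3LYP-D3(BJ)/def2-SVP in the gas phase that comes to 25.2 kcal/mol. For the two ends it has a -2.4 kcal/mol reaction energy in electronic energy between the separate, relaxed molecules of the two sides at PBE0-D3(BJ)/def2-TZVP//B3LYP-D3(BJ)/def2-SVP in the gas phase. Which way does that barrier lie from the starting number, and how far? Set against B3LYP-D3(BJ)/def2-SVP, PBE0-D3(BJ)/def2-TZVP//B3LYP-D3(BJ)/def2-SVP raises the barrier, counted from the reactant at its lowest located minimum, by 2.1 kcal/mol, both in electronic energy in the gas phase.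

The same questions go to the next level. Its barrier is a barrier in electronic energy above the reactant at its lowest located minimum at M06-2X/6-31G(d)//B3LYP-D3(BJ)/def2-SVP in the gas phase that comes to 27.0 kcal/mol. Its two ends are separated by a -1.7 kcal/mol reaction energy in electronic energy between the separate, relaxed molecules of the two sides at M06-2X/6-31G(d)//B3LYP-D3(BJ)/def2-SVP in the gas phase. The shift needs stating as well: set against B3LYP-D3(BJ)/def2-SVP, M06-2X/6-31G(d)//B3LYP-D3(BJ)/def2-SVP raises the barrier, counted from the reactant at its lowest located minimum, by 3.8 kcal/mol, both in electronic energy in the gas phase.

Two levels remain, each asked the same three things. The calculation yields a barrier in electronic energy above the reactant at its lowest located minimum at ωB97X-D/6-311+G(d,p)//B3LYP-D3(BJ)/def2-SVP in the gas phase that comes to 28.4 kcal/mol. Beside it stands a -1.1 kcal/mol reaction energy in electronic energy between the separate, relaxed molecules of the two sides at ωB97X-D/6-311+G(d,p)//B3LYP-D3(BJ)/def2-SVP in the gas phase. As for the shift, set against B3LYP-D3(BJ)/def2-SVP, ωB97X-D/6-311+G(d,p)//B3LYP-D3(BJ)/def2-SVP raises the barrier, counted from the reactant at its lowest located minimum, by 5.3 kcal/mol, both in electronic energy in the gas phase.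

The last single point gives a barrier in electronic energy above the reactant at its lowest located minimum at ωB97M-V/def2-TZVP//B3LYP-D3(BJ)/def2-SVP in the gas phase that comes to 27.2 kcal/mol. For the ends of the step there is a -1.3 kcal/mol reaction energy in electronic energy between the separate, relaxed molecules of the two sides at ωB97M-V/def2-TZVP//B3LYP-D3(BJ)/def2-SVP in the gas phase. One check is left, the shift for this barrier: set against B3LYP-D3(BJ)/def2-SVP, ωB97M-V/def2-TZVP//B3LYP-D3(BJ)/def2-SVP raises the barrier, counted from the reactant at its lowest located minimum, by 4.0 kcal/mol, both in electronic energy in the gas phase.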